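One bond has to form and one has to break, and you can read both off the drawing: `COC[N+:3](=[CH2:9])[CH-:10][C:5]1=[C:2]([CH3:7])CCC1>>COC[N:3]([CH3:9])/[CH:10]=[C:5]1/CCC[C:2]1=[CH2:7]`. H7-C9 is the new bond, and H7-C7 breaks. As drawn, from left to right, this step is a [1,6] shift of hydrogen from a methyl group, cis to the dipole on the far carbon of the vinyl group, to the methylene end of a vinyl azomethine ylide, giving an N-methyl-1-aminodiene. Follow the atoms. H7 starts on the methyl carbon C7, which hangs on the ring atom C2, and it ends on C9, the methylene carbon on N3. Between those two ends lies a chain of atoms: C2, C5, C10 and N3. What happens along that chain? In the same step C7-C2 rises to a double bond, C5-C10 rises to a double bond, C2-C5 drops to a single bond and N3-C9 drops to a single bond. The formal charges on N3 and C10 are gone in the product.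

Two questions stand open. How high is the barrier to this step? And which number do you mean when you say "the barrier"?

Fix the terms before any number: unless the sentence names something else, read every energy as electronic energy at ωB97M-V/def2-TZVP on geometries from B3LYP-D3(BJ)/def2-SVP in the gas phase and every barrier as measured from the reactant at its lowest located minimum. The calculation places the saddle point at a barrier of 7.1 kcal/mol in electronic energy above the reactant at its lowest located minimum at ωB97M-V/def2-TZVP//B3LYP-D3(BJ)/def2-SVP in the gas phase. Now walk through the kinds of energy, one at a time, starting from that bare electronic value. What does zero-point energy do? You get a barrier of 5.3 kcal/mol in electronic energy with zero-point energy above the reactant at its lowest located minimum at ωB97M-V/def2-TZVP//B3LYP-D3(BJ)/def2-SVP in the gas phase. The next kind is enthalpy, with a barrier of 4.3 kcal/mol in enthalpy above the reactant at its lowest located minimum at ωB97M-V/def2-TZVP//B3LYP-D3(BJ)/def2-SVP in the gas phase.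

What do you need for a rate? The free energy of activation is the gap in free energy between the saddle point and the starting minimum, the quantity that enters a rate constant. The harmonic treatment brings a barrier of 6.8 kcal/mol in free energy (harmonic, 1 atm) above the reactant at its lowest located minimum at ωB97M-V/def2-TZVP//B3LYP-D3(BJ)/def2-SVP in the gas phase. What about the low modes? Their treatment gives a barrier of 6.4 kcal/mol in free energy (low modes after Grimme, 1 atm) above the reactant at its lowest located minimum at ωB97M-V/def2-TZVP//B3LYP-D3(BJ)/def2-SVP in the gas phase. And the standard state? The harmonic route reaches a barrier of 6.8 kcal/mol in free energy (harmonic, 1 M) above the reactant at its lowest located minimum at ωB97M-V/def2-TZVP//B3LYP-D3(BJ)/def2-SVP in the gas phase. The low-mode route reaches a barrier of 6.4 kcal/mol in free energy (low modes after Grimme, 1 M) above the reactant at its lowest located minimum at ωB97M-V/def2-TZVP//B3LYP-D3(BJ)/def2-SVP in the gas phase.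

From where is the count taken? Every barrier up to now shares one starting point, the one named above. A second starting point gives a barrier of 7.6 kcal/mol in electronic energy above the minimum at the reactant end of the path at ωB97M-V/def2-TZVP//B3LYP-D3(BJ)/def2-SVP in the gas phase.

Where does the step lead? The step carries a -22.1 kcal/mol reaction energy in electronic energy between the minima at the two ends of the path at B3LYP-D3(BJ)/def2-SVP in the gas phase. The step shows a -25.6 kcal/mol reaction energy in electronic energy between the minima at the two ends of the path at ωB97M-V/def2-TZVP//B3LYP-D3(BJ)/def2-SVP in the gas phase.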